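The bonds to be made and broken are named by the labels of the drawn reaction, `C[C@@H:7]1[S:1][CH:2]=[C:4]1c1ccc([N+](=O)[O-])cc1>>C/[CH:7]=[C:4](\c1ccc([N+](=O)[O-])cc1)[CH:2]=[S:1]`. As drawn, from left to right, this step is a four-electron ring opening of a 2H-thiete. The reactant is a four-membered ring of S1, C2, C4 and C7, with a double bond between C2 and C4. C7 is a stereocentre that carries a methyl group and one hydrogen, besides its bonds to S1 and C4. C2 carries one hydrogen, and C4 carries a para-nitrophenyl group. S1-C7 is the one bond that breaks, and no new bond joins atoms that were unbonded in the reactant. S1-C2 rises to a double bond, C4-C7 rises to a double bond, and C2-C4 drops to a single bond. The product is an open chain with a thioaldehyde end, in which S1 is terminal and C2 bears its hydrogen. Across the C4-C7 double bond, the methyl group on C7 lies on the same side as the para-nitrophenyl group on C4, opposite C2. Nothing was optimised in a solvent model: the gas-phase geometries are kept, and the energy in such a model is computed on them as they are; every barrier here is an electronic energy at B3LYP-D3(BJ)/def2-SVP; each barrier stands above the reactant at its lowest located minimum. For this step a barrier of 22.6 kcal/mol in the gas phase stands beside one of 22.1 kcal/mol in a conductor-like polarizable continuum model of toluene, a shift of -0.5 kcal/mol with the change of medium. With 106 steps of this class counted, the median shift of the barrier is -0.6 kcal/mol; eight of ten lie between -1.1 kcal/mol and -0.1 kcal/mol; this step belongs to those counted and lies within that span. Should a further step of the class come up, the barrier in the conductor-like model of toluene is estimated as the one in the gas phase less 0.6 kcal/mol; the margin on that is 0.5 kcal/mol (so far does the span reach from its median); the margin tells how well the one medium's barrier can stand in for the other's, nothing on the continuum model's accuracy; more than half of the median shift is margin here (0.5 kcal/mol of 0.6 kcal/mol): the direction carries to a further step, the size much less so. This step's barrier by the rule is 22.6 kcal/mol less 0.6 kcal/mol, which is 22.0 kcal/mol; the barrier computed in the conductor-like model of toluene is 22.1 kcal/mol; the two lie 0.1 kcal/mol apart, inside the margin; had nothing been taken off, 0.5 kcal/mol would lie between the two.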